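I look at the drawing first: `C/[CH:3]=[CH:6]/[CH2:8][CH2:4]/[CH:9]=[CH:1]/c1cccc(F)c1>>C[C@H:3]([CH:6]=[CH2:8])[C@@H:1](c1cccc(F)c1)[CH:9]=[CH2:4]`. C3 carries a methyl group and is double-bonded to C6. C1 carries the fluorophenyl ring and is double-bonded to C9. C8 and C4 are the two methylene carbons that link the alkenes. I can read the changes straight off the two structures. C3-C1 forms and C8-C4 breaks. C6-C8 rises to a double bond, and so does C4-C9. C3-C6 drops to a single bond, and so does C9-C1.

As drawn, from left to right, this step is a Cope rearrangement.

The reacting atoms form a ring of six atoms at the saddle point, and that ring is a boat.

What would a forecaster make of this from the structures alone? The forecaster reasoned that the step should run uphill. It argued that two internal alkenes would give way to two terminal ones. It expected the aryl ring to lose its conjugation. It thought the more branched saturated carbons would compensate only partly.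

For the climb, the forecaster assumed a high parent process. It reasoned that the boat would add a penalty. It expected the aryl group to ease the climb by stabilising a partly radical-like transition state. The methyl group should help slightly, and the remote fluorine should matter little. An uphill step should push the barrier up somewhat.

Now I need an energy. Unless the sentence names something else, read every energy as electronic energy at ωB97M-V/def2-TZVP on geometries from B3LYP-D3(BJ)/def2-SVP in the gas phase and every barrier as measured from the reactant at its lowest located minimum.

I start from the electronic energy, and the calculation gives a barrier of 47.4 kcal/mol in electronic energy above the reactant at its lowest located minimum at ωB97M-V/def2-TZVP//B3LYP-D3(BJ)/def2-SVP in the gas phase.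

The blind forecast of 40.0 kcal/mol for the barrier in electronic energy above the reactant at its lowest located minimum at ωB97M-V/def2-TZVP//B3LYP-D3(BJ)/def2-SVP in the gas phase came out 7.4 kcal/mol too low.

Zero-point energy is my next term, and with it I get a barrier of 45.7 kcal/mol in electronic energy with zero-point energy above the reactant at its lowest located minimum at ωB97M-V/def2-TZVP//B3LYP-D3(BJ)/def2-SVP in the gas phase.

The enthalpy of activation is the heat content of the saddle point minus that of the reactant, with the vibrational, rotational and translational energy of each counted in.

For that kind of energy I write down a barrier of 45.3 kcal/mol in enthalpy above the reactant at its lowest located minimum at ωB97M-V/def2-TZVP//B3LYP-D3(BJ)/def2-SVP in the gas phase.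

Free energy is my next stop, where the harmonic treatment yields a barrier of 47.8 kcal/mol in free energy (harmonic, 1 atm) above the reactant at its lowest located minimum at ωB97M-V/def2-TZVP//B3LYP-D3(BJ)/def2-SVP in the gas phase.

I change the treatment of the low modes and have a barrier of 46.9 kcal/mol in free energy (low modes after Grimme, 1 atm) above the reactant at its lowest located minimum at ωB97M-V/def2-TZVP//B3LYP-D3(BJ)/def2-SVP in the gas phase.

I change the standard state as well and arrive at a barrier of 46.9 kcal/mol in free energy (low modes after Grimme, 1 M) above the reactant at its lowest located minimum at ωB97M-V/def2-TZVP//B3LYP-D3(BJ)/def2-SVP in the gas phase.

Where does the count begin? The minimum at the reactant end of the path is a starting point of its own, and from it I take a barrier of 47.2 kcal/mol in electronic energy above the minimum at the reactant end of the path at ωB97M-V/def2-TZVP//B3LYP-D3(BJ)/def2-SVP in the gas phase.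

Now I follow the step to its end.

The step has a reaction energy that comes to 5.1 kcal/mol in electronic energy between the minima at the two ends of the path at ωB97M-V/def2-TZVP//B3LYP-D3(BJ)/def2-SVP in the gas phase.

I also note a reaction energy that comes to 5.3 kcal/mol in electronic energy between the reactant and the product, each at its lowest located minimum at ωB97M-V/def2-TZVP//B3LYP-D3(BJ)/def2-SVP in the gas phase.

I add a reaction energy that comes to 7.9 kcal/mol in electronic energy between the minima at the two ends of the path at B3LYP-D3(BJ)/def2-SVP in the gas phase.

The blind forecast of 7.0 kcal/mol for the reaction energy in electronic energy between the reactant and the product, each at its lowest located minimum at ωB97M-V/def2-TZVP//B3LYP-D3(BJ)/def2-SVP in the gas phase came out 1.7 kcal/mol too high, which counts as a hit.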